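Notes on this step: `n12cc(Cl)ccc1nc(CC)c2C[N:9](CCC[CH2:7][Br:6])Cc1ccc(-c2ccccc2)cc1>>C(c1ccc(-c2ccccc2)cc1)[N+:9]1(Cc2c(nc3n2cc(Cl)cc3)CC)[CH2:7]CCC1.[Br-:6]`.

Read off the drawing first. N9 is a tertiary amine nitrogen with three carbon groups on it: a methylene on the fused two-ring system that bears the ethyl group and the chlorine, a methylene on a phenyl ring that carries a second phenyl ring, and a chain of four carbons. The terminal methylene of that chain is C7, and C7 bears Br6. N9-C7 forms and C7-Br6 breaks. On the right, N9 has a formal positive charge and bromide stands apart as an anion. The cation holds a five-membered ring of one nitrogen and four carbons.

The change drawn is a displacement of bromide by an amine of the same chain, which closes a ring.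

What would one expect from the structures alone? The forecaster reasoned that charge separation would be the main source of the barrier. It judged that bromide would be a good leaving group and that the tether would make the approach easy. The forecaster pictured the transition state as a tight ion pair held by electrostatic attraction. The two large groups on nitrogen should hinder the approach, and the forecaster thought the tether would keep the reacting atoms off a straight line. The forecaster reasoned that these effects would offset one another. It expected C7-Br6 to be stretched well beyond its normal length and N9-C7 to stay longer than a finished ammonium bond.

Now the saddle point. The optimised structure has 1.99 Å for N9-C7 and 2.53 Å for C7-Br6 in the transition state. For scale, the calculation shows C7-Br6 of length 1.95 Å at the reactant end of the path and N9-C7 measuring 1.51 Å at the product end. On the forming bond, the blind forecast of 2.08 Å for N9-C7 at the saddle proved 0.09 Å too long. The forecast of 2.52 Å for C7-Br6 ended up 0.01 Å too short.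

How far have the two bonds changed? GFN2-xTB gave the Wiberg bond orders. The two bonds carry an N9-C7 bond order of 0.36 at the saddle and a C7-Br6 bond order of 0.52.

Next, the energies. The scale is gas-phase electronic energy, from the minimum on the reactant side, where nothing else is named. OrbMol v2 (a neural network potential) produced both energies and geometries. The climb comes to a barrier of 31.8 kcal/mol. Where does the step stop? It carries a 13.1 kcal/mol reaction energy, from start to end of the path, with the products still together as an ion pair. The blind forecast of 23.0 kcal/mol for the barrier ended up 8.8 kcal/mol too low. A single initial conformer underlies the barrier. The potential was built to copy ωB97M-V with def2-TZVPD. The uphill reaction energy belongs to the gas phase. A polar solvent stabilises the ammonium and bromide ions, and there such a ring closure runs downhill.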